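For the hydrogen transfer from carbon to nitrogen in this aziridine, how far apart do the barriers from two kinds of calculation lie, where does the step stand in its class, and what is to be allowed for on a next step of the class? In the step as drawn, `C[C@@H]1[N:2](C)[C@@H:7]1C>>C[C@@H]1[NH+:2](C)[C-:7]1C`, a methyl group sits on N2, another on C7, and a third on the ring carbon bonded to both. The steps of one class all share one pattern of changing bonds between the same elements; in this step a hydrogen-nitrogen bond forms and a carbon-hydrogen bond breaks; the members are steps that start from one molecule, taken from two public data sets and computed anew. For the class it counts which bonds change and which of them share an atom, nothing else in the molecule; no member has more than 9 non-hydrogen atoms. The reactant is a neutral aziridine: a three-membered ring of one nitrogen and two carbons, with one methyl group on each ring atom. N2 has three bonds to carbon and bears no hydrogen. C7 is bonded to N2, to the other ring carbon, to its methyl group and to H7. The C7-H7 bond breaks and the N2-H7 bond forms. N2 and C7 are bonded to each other in the ring, so H7 passes between two neighbouring atoms. In the product N2 has four bonds, one of them to the former H7, and a formal positive charge; C7 has three bonds, bears no hydrogen and has a formal negative charge. Geometries from B3LYP-D3(BJ)/def2-SVP; on them electronic energies in the gas phase, barriers from the minimum at the reactant end of the path. This step's barrier reads 79.5 kcal/mol at B3LYP/def2-SVP and 78.9 kcal/mol at B3LYP-D3(BJ)/def2-SVP, a move by -0.6 kcal/mol. Over 223 steps of the class, computed alike, that change has a median of -0.2 kcal/mol; its middle eight tenths run from -0.6 kcal/mol to +0.2 kcal/mol: this step lies at the lower edge of that span. A small median move, -0.2 kcal/mol: the allowance is what to mind; for a next step of this class computed alike, add the class's median to its barrier at B3LYP/def2-SVP and allow 0.4 kcal/mol either way for the barrier at B3LYP-D3(BJ)/def2-SVP: of the steps counted, eight of ten or more bear that out. With nothing added this step's barrier at B3LYP/def2-SVP lies 0.6 kcal/mol from the one at B3LYP-D3(BJ)/def2-SVP; the class's median brings it to 79.3 kcal/mol, which is 0.4 kcal/mol off: within the allowance. This step belongs to the 223 steps counted.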